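`O=C(C(F)(F)F)[C:4](=[CH2:3])[CH2:2][S:1][C:7]#[N:8]`

C4 carries the trifluoroacetyl group. It stands between two methylene carbons: C3, joined to C4 by the double bond, and C2, which holds S1. S1 in turn bears the cyano group, with C7 triply bonded to N8.

Drawn out: `O=C(C(F)(F)F)[C:4](=[CH2:3])[CH2:2][S:1][C:7]#[N:8]>>O=C(C(F)(F)F)[C:4]([CH2:3][N:8]=[C:7]=[S:1])=[CH2:2]`.

The step drawn here, read from left to right, is a [3,3]-sigmatropic rearrangement of an allylic cyanate or thiocyanate to an isocyanate or isothiocyanate.

Reading the drawing: N8-C3 forms and S1-C2 breaks. C4-C3 drops to a single bond and C4-C2 rises to a double bond. C7-S1 rises to a double bond, and the triple bond N8-C7 becomes a double bond. The reacting atoms S1, C2, C4, C3, N8 and C7 form a ring of six atoms at the transition state.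

The forecaster reasoned that the trifluoroacetyl group on the central carbon of the allyl part would neither stabilize nor destabilize the transition state strongly. The barrier should stay close to that of a plain allyl thiocyanate shift. The forecaster thought the long sulfur-carbon bond and the softness of sulfur would keep the barrier below that of an all-carbon shift.

The forecaster expected the group to do little to the reaction energy, since the carbonyl would stay conjugated with a carbon-carbon double bond on both sides. The isothiocyanate should be the more stable isomer, since the new nitrogen-carbon single bond should be stronger than the lost sulfur-carbon one. The forecaster reasoned that the cumulated double bonds would spread the bonding better than a triple bond beside a weak sulfur-carbon link. The step should therefore run downhill.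

Now the energies. Here the level is ωB97M-V/def2-TZVP//B3LYP-D3(BJ)/def2-SVP in the gas phase, energies are told in electronic energy and a barrier is measured from the reactant at its lowest located minimum, save where something else is named.

For the climb to the saddle point, the calculation has a 26.8 kcal/mol barrier above the reactant at its lowest located minimum, in electronic energy at ωB97M-V/def2-TZVP//B3LYP-D3(BJ)/def2-SVP in the gas phase.

The blind forecast of 27.0 kcal/mol for the barrier in electronic energy above the reactant at its lowest located minimum at ωB97M-V/def2-TZVP//B3LYP-D3(BJ)/def2-SVP in the gas phase was 0.2 kcal/mol too high, which counts as a hit.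

The path's own reactant end is a second starting point, and from there the calculation has a 26.8 kcal/mol barrier above the minimum at the reactant end of the path, in electronic energy at ωB97M-V/def2-TZVP//B3LYP-D3(BJ)/def2-SVP in the gas phase.

Same geometries, other levels. The barrier in electronic energy above the reactant at its lowest located minimum in the gas phase, always with the saddle point and the minima on both sides as optimised at B3LYP-D3(BJ)/def2-SVP, comes to 19.3 kcal/mol at B3LYP-D3(BJ)/def2-SVP, 20.2 kcal/mol at B3LYP/6-31G(d), 20.6 kcal/mol at B3LYP-D3(BJ)/def2-TZVP, 21.5 kcal/mol at PBE0-D3(BJ)/def2-SVP and 26.8 kcal/mol at ωB97M-V/def2-TZVP.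

Going through them in turn, set against B3LYP-D3(BJ)/def2-SVP, B3LYP/6-31G(d)//B3LYP-D3(BJ)/def2-SVP moves the barrier, counted from the reactant at its lowest located minimum, by 0.9 kcal/mol: the two values count as about the same; both barriers are in electronic energy in the gas phase. Next in line, set against B3LYP-D3(BJ)/def2-SVP, B3LYP-D3(BJ)/def2-TZVP//B3LYP-D3(BJ)/def2-SVP raises the barrier, counted from the reactant at its lowest located minimum, by 1.3 kcal/mol; both barriers are in electronic energy in the gas phase. And for the third, set against B3LYP-D3(BJ)/def2-SVP, PBE0-D3(BJ)/def2-SVP//B3LYP-D3(BJ)/def2-SVP raises the barrier, counted from the reactant at its lowest located minimum, by 2.2 kcal/mol; both barriers are in electronic energy in the gas phase.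

Where the step leads, then. The path ends with a reaction energy that comes to -0.3 kcal/mol between the minima at the two ends of the path, in electronic energy at ωB97M-V/def2-TZVP//B3LYP-D3(BJ)/def2-SVP in the gas phase. The same two minima carry a reaction energy that comes to -8.7 kcal/mol between the minima at the two ends of the path, in electronic energy at B3LYP-D3(BJ)/def2-SVP in the gas phase. The step as a whole has a reaction energy that comes to -3.6 kcal/mol between the reactant and the product, each at its lowest located minimum, in electronic energy at ωB97M-V/def2-TZVP//B3LYP-D3(BJ)/def2-SVP in the gas phase.

The blind forecast of -6.0 kcal/mol for the reaction energy in electronic energy between the reactant and the product, each at its lowest located minimum at ωB97M-V/def2-TZVP//B3LYP-D3(BJ)/def2-SVP in the gas phase was 2.4 kcal/mol too low.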